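On seeing `C[CH:8](N)[C:4](OO)=[CH2:5]` beside `C[C@:8]1(N)[CH2:5][C@H:4]1OO`, the forecaster thought of a ring closure tied to a hydrogen shift. What do the drawn structures alone require? H8 sits on C8, the carbon that also bears the methyl and the amino group. C4 carries the hydroperoxy group and is double-bonded to the terminal methylene C5. In the product C8, C5 and C4 make up a three-membered ring, and the former H8 sits on C4. The bond C8-H8 breaks. The bond C4-H8 forms. The bond C8-C5 forms. The bond C4-C5 drops to a single bond.

How high would such a step be? The forecaster reasoned that the hydrogen would have to bridge two carbons while the small ring is being built. It reasoned that no easy pericyclic route would be open, so the climb was expected to be very costly. The forecaster pictured the departing hydrogen as hydride-like, so that C8 would take on positive charge. It reasoned that the amino group on C8 should steady that charge and should trim the barrier. The hydroperoxy group on C4 and the methyl group on C8 were expected to help a little further.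

Where would the saddle point lie? The forecaster argued that making a small ring from an alkene should cost energy, so the transition state was expected to lean toward the product. The migrating hydrogen was expected to be somewhat closer to C4 than to C8. Both of its contacts were expected to be stretched beyond an ordinary carbon-hydrogen bond.

What has to be known before anything else is the geometry. At the saddle point the reacting atoms C8, H8, C4 and C5 form a ring of four atoms. Where does the hydrogen start? The optimised structures have C8-H8 at 1.11 Å at the reactant end of the path. Where does it end up? The same path closes with C4-H8 at 1.10 Å at the product end of the path. How close to C4 has it come at the top? The calculation finds C4-H8 at 1.27 Å at the transition state. On this distance, the forecast of 1.32 Å for C4-H8 came out 0.05 Å too long, which counts as a hit. And how much of the old contact remains? The saddle point shows C8-H8 at 1.59 Å. The forecast of 1.40 Å for C8-H8 came out 0.19 Å too short.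

The ring-closing contact is the next thing to ask about. The computed structure has C8-C5 at 2.55 Å, against C8-C5 at 1.54 Å at the product end of the path.

A distance says nothing about energy, and an energy needs a convention. Throughout, the level is ωB97M-V/def2-TZVP//B3LYP-D3(BJ)/def2-SVP in the gas phase and the energies are given in electronic energy, unless something else is named; a barrier is counted from the minimum at the reactant end of the path. What does the climb cost? The answer of the calculation is a barrier of 58.9 kcal/mol in electronic energy above the minimum at the reactant end of the path at ωB97M-V/def2-TZVP//B3LYP-D3(BJ)/def2-SVP in the gas phase. As to that height, the blind forecast of 68.0 kcal/mol for the barrier in electronic energy above the minimum at the reactant end of the path at ωB97M-V/def2-TZVP//B3LYP-D3(BJ)/def2-SVP in the gas phase came out 9.1 kcal/mol too high. What does the ring itself cost? The two ends of the path differ by a reaction energy of 8.6 kcal/mol in electronic energy between the minima at the two ends of the path at ωB97M-V/def2-TZVP//B3LYP-D3(BJ)/def2-SVP in the gas phase.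

How far has each bond changed at the top? Lengths do not settle that question; bond orders do, and they too need a definition: the charges are IAO charges and the bond orders are of Wiberg's kind, in the IAO basis, at B3LYP-D3(BJ)/def2-SVP. For the bond being given up, C8-H8 has covered 71% of the way to its product bond order at the transition state. For the new bond to hydrogen, C4-H8 has covered 57% of the way to its product bond order. For the carbon-carbon closure, C8-C5 has covered 17% of the way to its product bond order. At the transition state, C4-H8 is further along than C8-C5. The former double bond keeps a bond order of 1.37 for C4-C5 at the transition state. One figure covers the set: the three forming and breaking bonds have made 49% of their change in bond order on average. Regarding the place of the saddle point along the path, the blind forecast that the transition state would be late does not hold: the transition state is central.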